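Step as drawn: `c1cc(Cl)cc2[C@@]([C:2]#[CH:8])(OC(Nc21)=O)CCC.C1CC(CCC1)[N:5]=[N+:1]=[N-:7]>>C([C@]1([c:2]2[n:7][n:1][n:5](C3CCCCC3)[cH:8]2)OC(=O)Nc2ccc(cc21)Cl)CC`. Groups first. C8 carries just a hydrogen. C2 is joined to a ring carbon with no hydrogen on it, and that carbon also bears a propyl chain, a ring oxygen and a carbon of the benzene ring. On the azide, N5 carries the cyclohexyl ring, N1 is the central nitrogen with the formal plus charge, and N7 is the terminal nitrogen with the formal minus charge.

The drawing shows a cycloaddition of an azide to a terminal alkyne that gives the 1,4-triazole. Read off the drawing, C8-N5 forms and C2-N7 forms, which puts the cyclohexyl-bearing nitrogen on the hydrogen-bearing carbon. C8-C2 is drawn triple in the substrate and sits inside the new ring in the product. N5-N1 and N1-N7 are drawn double in the azide and sit in that ring too. The origin of energies and structures is a neural network potential, OrbMol v2. The potential imitates ωB97M-V/def2-TZVPD. A small network taught on related steps at the potential's target DFT level corrected geometries and energies alike.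

What does the saddle point look like? How long are C8-N5 and C2-N7 there, and which of them is the longer? C2-N7 at the transition state, 2.18 Å, is longer than C8-N5, 2.12 Å. For scale, the closed ring shows C8-N5 at 1.35 Å at the path's end, alongside C2-N7 at 1.35 Å at the product end.

Now the electrons. In these notes charges and Wiberg bond orders come from GFN2-xTB. How far have the bonds changed in those terms? The new bonds appear as C8-N5 with a bond order of 0.26 at the saddle and C2-N7 with a bond order of 0.25. And the drawn triple bond? Computed, it stands as C8-C2 with a bond order of 2.59. What about the azide's nitrogen-nitrogen bonds, drawn double on the reactant side? They come in as N5-N1 with a bond order of 1.49 at the saddle and N1-N7 with a bond order of 2.08.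

Then the energy: how high is the climb to this arrangement, and where does the step finish? On energies, numbers mean gas-phase electronic energy, measured from the complex of both partners. The computation yields a barrier of 26.5 kcal/mol. For the whole step, the optimised structures give a -70.9 kcal/mol reaction energy from start to end of the path. One conformer and arrangement of the partners was followed, and a lower one is not ruled out.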